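The bonds to be made and broken in `Clc1ccc([C@@H:8]2[CH:7]=[CH:5][CH2:2][N:4]=[N:1]2)cc1>>Clc1ccc(/[CH:8]=[CH:7]\[CH:5]=[CH2:2])cc1.[N:4]#[N:1]` can be read off the two sides. C8-N1 and C2-N4 break. C8-C7 and C5-C2 rise to double bonds, C7-C5 drops to a single bond, and N4-N1 goes from the double bond of the ring to the triple bond of the nitrogen molecule. Every one of these six changes lies on a bond that the ring already has.

What does the reactant look like as drawn? It is a six-membered ring of four carbons and two nitrogens, running C8, C7, C5, C2, N4, N1. N1 and N4 share one double bond, and C7 and C5 share the other. C8 is bonded to N1 and bears a hydrogen and the para-chlorophenyl group. It is a stereocentre. C2 is a methylene carbon between C5 and N4.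

What leaves, and what stays? N1 and N4 leave as one molecule of nitrogen. The four carbons stay behind as an open chain, C8, C7, C5, C2, and this chain is a diene. Its C2 end is a terminal methylene group, and its C8 end carries the chlorophenyl ring. In the diene C8 is an alkene carbon. The diene is drawn with the chlorophenyl ring and the C5 arm cis across C8-C7. Each hydrogen stays on its carbon, and the chlorophenyl ring keeps all of its bonds as drawn.

How many steps does this take? One: all six bond changes belong to the same step, which leads from the ring straight to the diene and the nitrogen molecule over one saddle point.

How high is that saddle point?

Each number in a solvent rests on single points at the gas-phase geometries, in electronic energy at B3LYP-D3(BJ)/def2-SVP, and is set against the gas phase; the barrier is counted from the minimum at the reactant end of the path; up to 0.5 kcal/mol counts as about the same. The calculation finds a barrier of 8.5 kcal/mol in the gas phase.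

Acetonitrile raises the barrier by 2.2 kcal/mol in the conductor-like model and raises it by 2.9 kcal/mol in SMD. Toluene raises the barrier by 1.3 kcal/mol in the conductor-like model and raises it by 1.5 kcal/mol in SMD. In the conductor-like model the barrier comes out 0.9 kcal/mol higher in acetonitrile than in toluene.

By charge is meant the IAO charge. The labelled atoms are the six ring atoms as drawn, N1, N4, C2, C5, C7 and C8: at them C8-N1 and C2-N4 break, C8-C7 and C5-C2 rise to double bonds, C7-C5 drops to a single bond, and N4-N1 becomes a triple bond. At the transition state the labelled atoms bear about as much charge, signs aside, as at the reactant end of the path. In every 100 steps computed alike whose labelled atoms bear about as much charge, signs aside, at the transition state, acetonitrile in the conductor-like model lowers the barrier in 51, raises it in 16 and leaves it about the same in 33: this step belongs to the 16 with the higher barrier; in SMD acetonitrile raises this step's barrier.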